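Notes to self: one saddle point, several numbers called its barrier. In `N#CC[C:1](CC#N)=[S+:5][O-:8]`, carbon C1 carries two cyanomethyl groups and is double-bonded to S5, and S5 bears O8; the formal plus sits on S5, the formal minus on O8. In `[CH:6]#[C:2]C(F)(F)F`, C2 carries the trifluoromethyl group and C6 is the terminal carbon with its hydrogen. The step as drawn: `N#CC[C:1](CC#N)=[S+:5][O-:8].FC(F)(F)[C:2]#[CH:6]>>N#CC[C:1]1(CC#N)[S:5][O:8][CH:6]=[C:2]1C(F)(F)F`. The step drawn here, read from left to right, is a 1,3-dipolar cycloaddition of a sulfine (a thiocarbonyl oxide) to an alkyne.

C1-C2 and O8-C6 are the new bonds. C1-S5 drops to a single bond, and C2-C6 is drawn triple on the left and double on the right. The product has a five-membered ring of C1, S5, O8, C6 and C2.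

The forecaster reasoned that the two cyanomethyl groups would pull electron density away from the dipole. The forecaster thought the trifluoromethyl group would leave the alkyne electron-poor as well. Two electron-poor partners should match poorly, and that should make the barrier moderate. The forecaster reasoned, probably mistakenly, that C1 would be the nucleophilic end and that the trifluoromethyl group would make C2 electrophilic; the usual picture gives those roles to O8 and the terminal carbon C6. On the forecaster's premise, the polar match should keep the barrier from climbing further. The forecaster expected that swapping pi bonding for two new sigma bonds would pay strongly. It reasoned that the weak sulfur-oxygen single bond would temper the gain.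

Now to the calculation. Energies are given in electronic energy at ωB97M-V/def2-TZVP//B3LYP-D3(BJ)/def2-SVP in the gas phase, unless something else is named, and a barrier is counted from the separated molecules. The saddle point has a barrier of 19.2 kcal/mol in electronic energy above the separated molecules at ωB97M-V/def2-TZVP//B3LYP-D3(BJ)/def2-SVP in the gas phase. The blind forecast of 22.0 kcal/mol for the barrier in electronic energy above the separated molecules at ωB97M-V/def2-TZVP//B3LYP-D3(BJ)/def2-SVP in the gas phase lies 2.8 kcal/mol over the calculated value.

Now the ladder of energy kinds. With zero-point energy the step has a barrier of 20.1 kcal/mol in electronic energy with zero-point energy above the separated molecules at ωB97M-V/def2-TZVP//B3LYP-D3(BJ)/def2-SVP in the gas phase. Going from electronic energy to electronic energy with zero-point energy at B3LYP-D3(BJ)/def2-SVP in the gas phase moves the barrier, counted from the separated molecules, by 0.9 kcal/mol, which counts as about the same. Next on the ladder is a barrier of 19.6 kcal/mol in enthalpy above the separated molecules at ωB97M-V/def2-TZVP//B3LYP-D3(BJ)/def2-SVP in the gas phase. Going from electronic energy to enthalpy at B3LYP-D3(BJ)/def2-SVP in the gas phase moves the barrier, counted from the separated molecules, by 0.4 kcal/mol, which counts as about the same. Then comes a barrier of 33.4 kcal/mol in free energy (harmonic, 1 atm) above the separated molecules at ωB97M-V/def2-TZVP//B3LYP-D3(BJ)/def2-SVP in the gas phase. Going from electronic energy to free energy (harmonic, 1 atm) at B3LYP-D3(BJ)/def2-SVP in the gas phase raises the barrier, counted from the separated molecules, by 14.2 kcal/mol.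

The treatment of low modes after Grimme gives each vibration an entropy between that of a harmonic oscillator and that of a free rotor, closer to the rotor the softer the vibration, and it leaves zero-point energy and enthalpy harmonic. With that treatment the step has a barrier of 33.9 kcal/mol in free energy (low modes after Grimme, 1 atm) above the separated molecules at ωB97M-V/def2-TZVP//B3LYP-D3(BJ)/def2-SVP in the gas phase. Going from electronic energy to free energy (low modes after Grimme, 1 atm) at B3LYP-D3(BJ)/def2-SVP in the gas phase raises the barrier, counted from the separated molecules, by 14.7 kcal/mol.

The standard state is the last choice. The harmonic treatment then comes to a barrier of 31.5 kcal/mol in free energy (harmonic, 1 M) above the separated molecules at ωB97M-V/def2-TZVP//B3LYP-D3(BJ)/def2-SVP in the gas phase. Going from electronic energy to free energy (harmonic, 1 M) at B3LYP-D3(BJ)/def2-SVP in the gas phase raises the barrier, counted from the separated molecules, by 12.3 kcal/mol. The Grimme treatment comes to a barrier of 32.0 kcal/mol in free energy (low modes after Grimme, 1 M) above the separated molecules at ωB97M-V/def2-TZVP//B3LYP-D3(BJ)/def2-SVP in the gas phase. Going from electronic energy to free energy (low modes after Grimme, 1 M) at B3LYP-D3(BJ)/def2-SVP in the gas phase raises the barrier, counted from the separated molecules, by 12.8 kcal/mol.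

Now where the step leads. The path ends with a reaction energy in electronic energy between the minima at the two ends of the path at ωB97M-V/def2-TZVP//B3LYP-D3(BJ)/def2-SVP in the gas phase that comes to -54.2 kcal/mol. The geometry method has a reaction energy in electronic energy between the minima at the two ends of the path at B3LYP-D3(BJ)/def2-SVP in the gas phase that comes to -63.0 kcal/mol. The calculation also yields a reaction energy in electronic energy between the separate, relaxed molecules of the two sides at ωB97M-V/def2-TZVP//B3LYP-D3(BJ)/def2-SVP in the gas phase that comes to -59.6 kcal/mol. The blind forecast of -37.0 kcal/mol for the reaction energy in electronic energy between the separate, relaxed molecules of the two sides at ωB97M-V/def2-TZVP//B3LYP-D3(BJ)/def2-SVP in the gas phase lies 22.6 kcal/mol over the calculated value.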